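How high is the barrier in this step? I turn to the drawing and read it atom by atom.

`CN(C)[C@H]1CS[C@@H]([C:3](c2ccccc2)=[O:7])SC1.[IrH+:4]<-1<-2<-3<-45(<-[NH2:1]CC[N:6]5S(C)(=O)=O)<-[c]5([c]1(C)[c-]2(C)[c]3([c]45C)C)C>>CN(C)[C@H]1CS[C@@H]([C@@H:3](c2ccccc2)[OH:7])SC1.[Ir+:4]<-1<-2<-3<-45([NH:1]CC[N:6]5S(C)(=O)=O)<-[c-]5([c]1([c]4(C)[c]2(C)[c]35C)C)C`

The structures and energies were obtained with a neural network potential named OrbMol v2. I begin with the marks on the metal. An arrow marks a ligand atom that lends electrons to the metal, and arrows from neighbouring carbons stand together for one side-on hold. What is the overall charge? The charges drawn on the metal and on its ring cancel, and the complex is neutral.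

Now I look at Ir4. The ligands of Ir4 at the start include pentamethylcyclopentadienyl and a mesylated ethylenediamine. A chain of methylene groups links N1 to N6, and with Ir4 they close a ring. The sulfonyl group on N6 ends in a methyl group. H4 sits directly on Ir4, and H1 sits on N1.

I move to the organic partner. It is a ketone. C3 carries O7 and a phenyl ring. C3 also joins the carbon of a dithiane ring that sits between its sulfur atoms. Another ring carbon carries a dimethylamino group.

What happens here is the reduction of a carbonyl group by an iridium hydride and the amine bound beside it. By the drawing, C3-H4 and O7-H1 form, and Ir4-H4 and N1-H1 break. The end drawing marks C3 as a stereocentre.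

The drawing leaves some things open, and I take them in turn. Do the partners drift apart? At the start and at the end the two drawn molecules form one complex. How do they sit against each other? In the arrangement computed, the aromatic ring on C3 faces the ring ligand of Ir4.

How far has H4 travelled on its way to C3? The hydride still bridges metal and carbon at the transition state, nearer to carbon, while the proton is on the move. In the starting form Ir4-H4 is 1.60 Å, at the top of the barrier 1.99 Å. At the top of the barrier the angle Ir4-H4-C3 comes to 147°. At the top of the barrier C3-H4 is 1.20 Å, in the final form 1.10 Å.

What does H1 do meanwhile? N1-H1 is 1.02 Å in the starting form and 1.10 Å at the top of the barrier. The saddle-point length of O7-H1 is left out, as the method fixes it less well. In the final form O7-H1 is 0.99 Å.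

What becomes of the carbonyl group? O7-C3 is 1.21 Å in the starting form, 1.32 Å at the top of the barrier and 1.41 Å in the final form.

Does the metal keep its grip on both nitrogen atoms? At the top of the barrier Ir4-N1 reads 2.10 Å; it is 2.15 Å in the starting form and 1.99 Å in the final form. In the starting form Ir4-N6 is 2.12 Å, at the top of the barrier 2.06 Å, in the final form 2.01 Å.

I have the shape of the step, and I turn to the energies. OrbMol v2 was fitted to ωB97M-V/def2-TZVPD; a small network trained at this level on like steps corrected the electronic energies. Now I can answer my opening question. The zero is the starting form, with gas-phase electronic energy. I read a 25.1 kcal/mol barrier. One arrangement and conformer of the partners was followed, and a lower one is not ruled out. The step ends 2.4 kcal/mol above its start. I also note 22.7 kcal/mol for the reverse step. The electronic energies hold no zero-point energy, while a hydrogen moves in this step. The remaining steps of the cycle were left out.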